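`C[C:8](C)=[N+:2]=[N-:7].C[C:6](C)=[CH2:1]>>C[C:8]1(C)[N:2]=[N:7][CH2:1][C:6]1(C)C`

`C[C:8](C)=[N+:2]=[N-:7].C[C:6]([N+](=O)[O-])=[CH2:1]>>C[C:8]1(C)[N:2]=[N:7][CH2:1][C@@:6]1(C)[N+](=O)[O-]`

The two reactions shown share their class: either one, taken from left to right as drawn, is a 1,3-dipolar cycloaddition of a diazo compound to an alkene.

One of the two methyl groups on C6 in the methyl member is a nitro group in the nitro member, bonded to C6 through its nitrogen. The left-hand side of each reaction holds two separate molecules. One is the diazo compound, a chain of C8, N2 and N7 in which C8 carries two methyl groups, N2 a positive formal charge and N7 a negative one. The other is the alkene, with C6 double-bonded to the methylene carbon C1. The right-hand side of each reaction holds one molecule, a five-membered ring of C8, N2, N7, C1 and C6. This ring has two bonds that the left-hand side lacks: C8-C6 and N7-C1. C8-N2 drops to a single bond, and C6-C1 drops to a single bond. The formal charges on N2 and N7 are gone. The changed group stands directly on an atom whose bonds change, on both sides of the reaction: on the left on the alkene carbon C6, on the right on the ring carbon C6, which is bonded to C8 and C1.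

A difference of 1.0 kcal/mol or less is too close to call; above that, the lower reaction energy is the more negative or less positive one; only the level changes; the reaction energies stay electronic and in the gas phase; the four numbers rest on the structures optimised at B3LYP-D3(BJ)/def2-SVP; right-hand side less left-hand side, taken between the separate, relaxed molecules of the two sides: that is either member's reaction energy.

At M06-2X/def2-TZVP the reaction energy of the methyl member is -35.5 kcal/mol and that of the nitro member -37.5 kcal/mol, so that the nitro member lies 2.0 kcal/mol lower.

The methyl member's reaction energy at ωB97M-V/def2-TZVP amounts to -39.2 kcal/mol, the nitro member's to -41.4 kcal/mol; the nitro member's reaction energy is the lower of the two, by 2.2 kcal/mol.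

The nitro member's reaction energy less the methyl member's equals the energy of an exchange on paper, in which the nitro member's reaction runs forwards and the methyl member's backwards.

The shifts from M06-2X/def2-TZVP to ωB97M-V/def2-TZVP are -3.7 kcal/mol (the methyl member) and -3.9 kcal/mol (the nitro member): the difference goes from -2.0 kcal/mol to -2.2 kcal/mol, a change of 0.2 kcal/mol.

From 150 reactions of this class 132 pairs were formed and counted: signs aside, the median is 3.7 kcal/mol for a reaction energy's shift and 0.2 kcal/mol for a difference's change, and 0.4 kcal/mol bounds the change in eight pairs out of ten; a lower member can be named at M06-2X/def2-TZVP in 85 pairs: at ωB97M-V/def2-TZVP the same member is lower in 80, the other in none, and the call is too close in 5; this pair is part of that count.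

If the pair is a new one of this class, take the difference as it stands at M06-2X/def2-TZVP and use that value at ωB97M-V/def2-TZVP: eight pairs out of ten stay within 0.4 kcal/mol; the ranking is kept in 80 of 85 ranked pairs; the 0.2 kcal/mol of a difference compares with 3.7 kcal/mol for a reaction energy on its own: at least double; the accuracy of either level is not what these counts test.

In this pair the difference changes by 0.2 kcal/mol, within the rule's 0.4 kcal/mol; at M06-2X/def2-TZVP as at ωB97M-V/def2-TZVP, the lower reaction energy belongs to the nitro member.

How often such an estimate holds was counted on some computed cases of the class; for further cases it may hold less often.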